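Which groups sit on and next to the reacting atoms of `[CH3:1][OH:7].COCC[C:5](C)=[O:8]>>[CH2:1]=[O:7].COCC[C@H:5](C)[OH:8]`? The alcohol on the left is methanol: C1 bears three hydrogens, H1 among them, and the oxygen O7, which in turn bears H7. The other molecule is a ketone: C5 is double-bonded to O8 and bears a methyl group on one side and a two-carbon chain ending in a methoxy group on the other. Two methylene carbons separate C5 from the ether oxygen of that chain. Neither molecule contains a ring, and no atom on either side of the reaction carries a formal charge.

The step drawn here, read from left to right, is an uncatalysed transfer of two hydrogens from an alcohol to a carbonyl group.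

Which bonds are lost? Two break, both of them in methanol: H1-C1 breaks at the carbon, and O7-H7 breaks at the oxygen.

Where do the two hydrogens end up? Two new bonds form on the ketone. H1-C5 forms at the carbonyl carbon, and H7-O8 forms at the carbonyl oxygen. Each hydrogen therefore passes between atoms of one element: H1 from carbon to carbon, H7 from oxygen to oxygen.

What becomes of the two carbon-oxygen bonds? In the methanol fragment, C1-O7 rises to a double bond. In the ketone, C5-O8 drops to a single bond.

What is new in the products? The first, `[CH2:1]=[O:7]`, is formaldehyde: C1 now bears two hydrogens and O7 bears none. The second, `COCC[C@H:5](C)[OH:8]`, is an alcohol: C5 now bears the former H1 and the hydroxyl oxygen O8, beside its methyl group and its chain, and it is drawn as a stereocentre of one configuration.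

Gas phase, electronic energies, barriers from the separated molecules; the geometries come from B3LYP-D3(BJ)/def2-SVP. -5.6 kcal/mol: by so much this step's barrier moves from B3LYP/def2-SVP, 26.9 kcal/mol, to B3LYP-D3(BJ)/def2-SVP, 21.3 kcal/mol. Over 123 steps of the class, computed alike, that change has a median of -4.9 kcal/mol; its middle eight tenths run from -6.3 kcal/mol to -3.9 kcal/mol: this step lies inside that span. What to allow for on a next step of this class computed alike: 1.4 kcal/mol around the barrier at B3LYP/def2-SVP with the class's median added, as in eight of ten or more of these steps. On this step itself 26.9 kcal/mol with the median added gives 22.0 kcal/mol, 0.7 kcal/mol from the 21.3 kcal/mol at B3LYP-D3(BJ)/def2-SVP: within that allowance; taken as it is, the barrier at B3LYP/def2-SVP misses that at B3LYP-D3(BJ)/def2-SVP by 5.6 kcal/mol; this step is itself among the 123 steps counted. On the same geometries the more reliable ωB97M-V/def2-TZVP gives this step a barrier of 31.5 kcal/mol.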